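For the step `C#C[CH:7](/[N:3]=[CH:1]\C)[CH3:9]>>C#C[C-:7]=[N+:3]=[CH:1]C.[CH4:9]`, how far apart do the barriers from two kinds of calculation on one set of geometries lie, where does this step stand among its like, and what is to be allowed for on a next step? C9-H7 has to be made, and C7-H7 and C9-C7 have to be broken. The class of this step gathers steps that start from one molecule, drawn from two public data sets and recomputed alike, in each of which, as here, a carbon-hydrogen bond forms, a carbon-carbon bond breaks, a carbon-hydrogen bond breaks and a carbon-nitrogen single bond becomes a double bond. Of a structure only the changing bonds, and which of them have an atom in common, decide on membership; 10 non-hydrogen atoms is the largest member's size. The reactant `C#C[CH:7]([CH3:9])/[N:3]=[CH:1]\C` is an imine. N3 carries a double bond to C1 and a single bond to C7. C1 bears a hydrogen and a methyl group. C7 is a saturated carbon with four different substituents: the ethynyl group, the methyl carbon C9, the hydrogen H7 and N3. The three bonds made and broken share atoms in pairs: C9 stands in C9-H7 and C9-C7, C7 in C7-H7 and C9-C7, and H7 in C9-H7 and C7-H7. H7 passes from C7 to C9, and C9 parts from C7 as methane, `C`. C7-N3 rises to a double bond. At the saddle point three of the five named atoms form a ring, and the other named atoms lie outside it. The other product, `C#C[C-:7]=[N+:3]=[CH:1]C`, is new in its C7-N3 double bond: N3 now bears two double bonds and a formal positive charge, and C7 bears a formal negative charge and only the ethynyl group beside N3. Both barriers are electronic energies in the gas phase, counted from the minimum at the reactant end of the path, on geometries from B3LYP-D3(BJ)/def2-SVP. At B3LYP/def2-SVP this step's barrier is 67.6 kcal/mol, at B3LYP-D3(BJ)/def2-SVP 68.4 kcal/mol: a move by +0.8 kcal/mol. Its class, 94 steps computed alike, has a median of 0.0 kcal/mol for that change, with eight of ten from -0.5 kcal/mol to +0.4 kcal/mol: this step lies over the upper end of that span. A small median move, 0.0 kcal/mol: the allowance is what to mind; the barrier at B3LYP-D3(BJ)/def2-SVP of a next step computed alike is estimated by its barrier at B3LYP/def2-SVP with the class's median added, give or take 0.5 kcal/mol: eight of ten or more of the counted steps lay inside. This step's own barriers, 67.6 kcal/mol at B3LYP/def2-SVP and 68.4 kcal/mol at B3LYP-D3(BJ)/def2-SVP, differ by 0.8 kcal/mol; the sum with the median, 67.6 kcal/mol, is 0.8 kcal/mol off, outside the allowance. This step belongs to the 94 steps counted. With the geometries unchanged, a better level, ωB97M-V/def2-TZVP, gives this step a barrier of 80.6 kcal/mol.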